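Trust nothing that cannot be read off the structures, and begin there: `CC/[CH:4]=[NH+:9]\[CH-:8]C.C[CH2:3]C>>CC[CH2:4][NH:9][CH:8](C)[CH:3](C)C`. At the reactant end of the path two partners stand as drawn. In the first, C4 carries an ethyl group and is doubly bonded to N9, which bears the positive charge. N9 is singly bonded to C8, which bears the negative charge and a methyl group. In the second partner, C3 is the middle carbon of a three-carbon chain, and H3 is one of its hydrogens.

Compare the two sides of the drawing. Two bonds form, C8-C3 and C4-H3, and one breaks, C3-H3. H3 passes from C3 to C4, and C3 ends up on C8. C4-N9 drops to a single bond. At the transition state the reacting atoms form a ring of five atoms: C3, H3, C4, N9 and C8. None of this says where that point lies, how high its energy is, or how the changes are timed, and each of these has to be asked in turn.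

For the energies, barriers are counted from the complex of the two partners; unless something else is named they are given in electronic energy, in the gas phase, at B3LYP-D3(BJ)/def2-SVP. For the bonds, bond orders are Wiberg bond orders in the IAO basis and charges are IAO charges.

Where on the path does the transition state lie? The transition state comes at 25% of the stretch of the path in which the bonds change. And by the bonds themselves? Judged by how far the bond changes have come, the transition state is central. How high does that point stand? The calculation gives a 36.1 kcal/mol barrier in electronic energy above the complex of the two partners at B3LYP-D3(BJ)/def2-SVP in the gas phase. Beside that comes a 38.8 kcal/mol barrier in electronic energy above the complex of the two partners at ωB97M-V/def2-TZVP//B3LYP-D3(BJ)/def2-SVP in the gas phase.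

In this calculation the path runs in one stage. That leaves the timing, and H3 is the atom to watch. Do C4-H3 and C3-H3 change one after the other, or as a pair? Along the path C4-H3 and C3-H3 change together. And the carbon-carbon bond: at the transition state, which has come further, C4-H3 or C8-C3? At the transition state, C8-C3 is less advanced than C4-H3.

Past the transition state, the sceptic checks each bond again. What is left of C3-H3 further along, and what has become of C8-C3? At 49% of the stretch of the path in which the bonds change the electronic energy at B3LYP-D3(BJ)/def2-SVP in the gas phase is 27.8 kcal/mol above the complex of the two partners, with C8-C3 at 2.56 Å (bond order 0.57), C4-H3 at 1.12 Å (0.86), C3-H3 at 1.93 Å (0.08).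

Now stay with C8 and C3. How close do these two atoms stand at the last point worth inspecting? At 96% of that stretch the energy is -6.0 kcal/mol, with C8-C3 at 2.04 Å (bond order 0.81), C4-H3 at 1.10 Å (0.93), C3-H3 at 2.34 Å (0.01). The point at 96% of that stretch is not the path's end: its energy stands 34.4 kcal/mol above the minimum at the product end of the path. Over the step as drawn, the calculation arrives at a -40.4 kcal/mol reaction energy in electronic energy between the minima at the two ends of the path at B3LYP-D3(BJ)/def2-SVP in the gas phase. For steps of this kind the more reliable ωB97M-V/def2-TZVP puts the reaction energy about 7 kcal/mol lower than B3LYP-D3(BJ)/def2-SVP does, which would make it about -47 kcal/mol for this step.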